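Bonds to track in `CC[C:3](CC)=[O+:1][O-:5].C[OH:4]>>CC[C:3](CC)([O:1][OH:5])[O:4]C`: C3-O4 and O5-H4 are new on the right, and O4-H4 is gone. As drawn, from left to right, this step is an addition of the O-H bond of a single water or alcohol molecule across a carbonyl oxide, computed in the gas phase. On the left stand two molecules. One is the carbonyl oxide `CC[C:3](CC)=[O+:1][O-:5]`, where C3 bears two ethyl groups and is double-bonded to O1; O1 carries a formal positive charge and O5, bonded to O1, a formal negative one. The other is methanol, `C[OH:4]`, whose O4 bears a methyl group and H4. The right side holds one molecule, `CC[C:3](CC)([O:4]C)[O:1][OH:5]`. In it C3 bears a methoxy group, through O4, and a hydroperoxy group, through O1, with H4 at its end on O5. C3-O1 drops to a single bond. The product has no formal charges: the plus on O1 and the minus on O5 are both gone. C3 has three bonded neighbours on the left and four on the right.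

In this class two molecules become one; a single level serves throughout, B3LYP-D3(BJ)/def2-SVP in the gas phase, for geometries and harmonic frequencies too; a reaction energy here is the product side's energy less the reactant side's, taken between the separate, relaxed molecules of the two sides. This step's reaction energy is -43.7 kcal/mol in electronic energy and -40.0 kcal/mol with zero-point energy: a correction of +3.7 kcal/mol. Every vibration keeps some energy even at absolute zero, its zero-point energy; one molecule made from two has more vibrations than the two had together. Leaving the class aside and counting all 22,029 computed steps in which two molecules become one, none larger than 28 non-hydrogen atoms, the median of the corrections is +4.5 kcal/mol and four in five fall between +3.4 kcal/mol and +5.6 kcal/mol; a step of an unknown class can go by this: add 4.5 kcal/mol to its electronic reaction energy, give or take 1.1 kcal/mol. That count is mostly of cycloadditions, though, and a whole class of any kind can lie outside its margin. Among 95 counted steps of this class the median correction is +3.7 kcal/mol; +2.9 kcal/mol to +4.9 kcal/mol holds four in five; this step lies inside that range. With the class known, add 3.7 kcal/mol to a further step's electronic reaction energy to get the one with zero-point energy, with a margin of 1.2 kcal/mol, as far as that range reaches from the median; it is the correction's spread that the margin measures: how accurate the reaction energy is at this level is another matter. On this step, by the count of molecules alone, -43.7 kcal/mol plus 4.5 kcal/mol gives -39.2 kcal/mol, 0.8 kcal/mol from the computed -40.0 kcal/mol: inside the count's margin of 1.1 kcal/mol. With the class's median, -43.7 kcal/mol plus 3.7 kcal/mol, the estimate for this step, -40.0 kcal/mol, meets the computed value to the tenth; the nearer estimate is the class's.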